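`C[N+:5](C)([CH2:6][C:2](C(F)F)=[CH2:4])[O-:7]`

Groups at the reacting atoms: N5 carries two methyl groups, and C2, the central carbon of the allyl unit, carries a difluoromethyl group, all as drawn in `C[N+:5](C)([CH2:6][C:2](C(F)F)=[CH2:4])[O-:7]>>C[N:5](C)[O:7][CH2:4][C:2](C(F)F)=[CH2:6]`.

As drawn, from left to right, this step is a [2,3]-Meisenheimer rearrangement of an allylic amine oxide.

On the left stands `[CH2:4]=[C:2]([CH2:6][N+:5](C)(C)[O-:7])C(F)F`: one molecule, net neutral, with a formal plus on N5 and a formal minus on O7. C6 is the methylene carbon attached to N5, and C4 is the terminal methylene end of the C4-C2 double bond. On the right stands `[CH2:6]=[C:2]([CH2:4][O:7][N:5](C)C)C(F)F`: again one molecule, this time with no formal charges. Its oxygen O7 links N5 to C4, and its terminal methylene end is C6.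

One sigma bond forms and one breaks as drawn. The new bond is C4-O7, joining the oxide oxygen to a carbon that was an alkene end. C6-N5 breaks. C4-C2 drops to a single bond, and C2-C6 rises to a double bond. C4 is a saturated carbon bearing oxygen on the product side, and C6 is an alkene carbon there, having been a saturated carbon bearing nitrogen. The new bond lies at the end of the three-carbon unit opposite the end that loses nitrogen.

Throughout this class one molecule becomes another; everything here is at B3LYP-D3(BJ)/def2-SVP in the gas phase, the geometries and harmonic frequencies too; each reaction energy is the difference between the reactant and the product, each at its lowest located minimum: what the product side has, less what the reactant side has.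

This step's reaction energy is -13.9 kcal/mol in electronic energy and -14.7 kcal/mol with zero-point energy: a correction of -0.8 kcal/mol.

Zero-point energy is what vibrations hold even at absolute zero, and the correction is its change from the reactant side to the product side; the number of molecules stays the same, so no free motion is traded for vibration: the correction comes from vibrations that have grown stiffer or softer.

Over all 17,607 computed steps in which one molecule becomes another, whatever their class, none larger than 26 non-hydrogen atoms, 0.0 kcal/mol is the median correction, and from -0.9 kcal/mol to +1.9 kcal/mol lie four in five; for any such step of a class not counted here the rule by the count of molecules lets the electronic reaction energy stand as the estimate; margin 1.9 kcal/mol.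

Taken by itself, this class has 91 counted steps with a median correction of -0.6 kcal/mol, and -1.0 kcal/mol to -0.1 kcal/mol holds four in five; this step's own correction lies inside that range.

The reaction energy with zero-point energy of a further step of this class is estimated as its electronic reaction energy less 0.6 kcal/mol, the margin being 0.5 kcal/mol (how far that range reaches from its median: at least four in five of the counted steps stay within that margin); both margins are on the correction between the two kinds of energy, neither on the level's own error; the class's margin, 0.5 kcal/mol, is more than half of its median correction's 0.6 kcal/mol: the class's rule tells the sign of the correction rather than its size.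

Worked on this step, the rule by the count of molecules keeps -13.9 kcal/mol; the calculation has -14.7 kcal/mol; the two lie 0.8 kcal/mol apart, inside the count's margin of 1.9 kcal/mol.

The class's rule on this step: -13.9 kcal/mol less 0.6 kcal/mol gives -14.5 kcal/mol, which lies 0.2 kcal/mol from the computed -14.7 kcal/mol, inside the class's margin of 0.5 kcal/mol; on this step the class's rule is the closer of the two.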